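On seeing `c1cc([C:5]([CH2:4][O:7][CH:2]=[CH2:3])=[CH2:6])ccn1`, the forecaster thought of a shift in which the vinyl ether part and the allyl part join through their ends while the ether link between them is cut. The drawn structures say what must change. C3-C6 forms. O7-C4 breaks. In the product `c1cc([C:5](=[CH2:4])[CH2:6][CH2:3][CH:2]=[O:7])ccn1` the oxygen O7 belongs to an aldehyde group at C2, and the pyridyl ring still stands on C5.

How would the atoms be arranged at the top of the path? The forecaster pictured the atoms O7, C2, C3, C6, C5 and C4 as one closed ring, and it reasoned that bond making and bond breaking would run in parallel. The path asked about is the boat form of that ring.

How high should the barrier lie? The forecaster reasoned that the pyridyl group on the middle atom of the allyl part would steady the spread-out fragment somewhat. It expected only a small effect from this, since the group would not stand on an end atom where charge would gather. The forecaster argued that the boat would pay for eclipsed ring bonds and for two partial pi systems set face to face, so that its barrier should come out above that of a chair.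

What should the geometry look like? The forecaster expected the carbon-carbon contact to be still long and the carbon-oxygen bond to be clearly stretched. It reasoned that both partial bonds would be about equally weak, and it concluded that the transition state should be called central although the step was expected to release energy.

Now the optimised saddle point, whose reacting atoms form a ring of six atoms in the boat shape. The bond to be made comes up as the opening question. It ends as C3-C6 measuring 1.54 Å at the product end of the path, and the saddle point has C3-C6 measuring 2.36 Å at the transition state. On this distance, the forecast of 2.25 Å for C3-C6 came out 0.11 Å too short, which counts as a hit.

The ether bond is the next to ask about. It starts as O7-C4 measuring 1.42 Å at the reactant end of the path, and the calculation finds O7-C4 measuring 1.93 Å at the transition state. The forecast of 1.95 Å for O7-C4 came out 0.02 Å too long, which counts as a hit.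

How far have the two bonds come in electronic terms? A word on the terms: by bond order is meant the Wiberg bond order in the IAO basis, by charge the IAO charge, at B3LYP-D3(BJ)/def2-SVP. The saddle point shows a bond order of 0.32 for C3-C6 at the transition state and a bond order of 0.42 for O7-C4. Counted as progress, C3-C6 stands at 33% of its change in bond order, while O7-C4 stands at 55% of its change in bond order. Along the whole course the path runs in one stage, and on average the two forming and breaking bonds stand at 44% of their change in bond order at the transition state. Regarding the position of the saddle point, the blind forecast that the transition state would be central holds: the transition state is central.

What remains is the height of the climb. The convention for the energies is this: barriers are counted from the reactant at its lowest located minimum; unless something else is named they are given in free energy (low modes after Grimme, 1 atm), in the gas phase, at ωB97X-D/def2-SVP//B3LYP-D3(BJ)/def2-SVP. The reaction itself comes with a -20.5 kcal/mol reaction energy in free energy (low modes after Grimme, 1 atm) between the separate, relaxed molecules of the two sides at ωB97X-D/def2-SVP//B3LYP-D3(BJ)/def2-SVP in the gas phase. With another functional and a wider basis the computed structures give a barrier in free energy (low modes after Grimme, 1 atm) above the reactant at its lowest located minimum at ωB97M-V/def2-TZVP//B3LYP-D3(BJ)/def2-SVP in the gas phase that comes to 33.7 kcal/mol. The same structures then yield a barrier in free energy (low modes after Grimme, 1 atm) above the reactant at its lowest located minimum at ωB97X-D/def2-SVP//B3LYP-D3(BJ)/def2-SVP in the gas phase that comes to 35.2 kcal/mol. For this height, the blind forecast of 33.0 kcal/mol for the barrier in free energy (low modes after Grimme, 1 atm) above the reactant at its lowest located minimum at ωB97X-D/def2-SVP//B3LYP-D3(BJ)/def2-SVP in the gas phase came out 2.2 kcal/mol too low.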